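`C=[CH:2][CH:3](C)[C:1](=[O:6])[N:9](C)O>>C[CH:3]=[C:1]=[O:6].C=[CH:2][N:9](C)O`

Drawn on the left is an amide whose carbonyl carbon binds a nitrogen with methyl and hydroxyl groups and a carbon with methyl and vinyl groups. Of the new bond between the amide nitrogen and the inner vinyl carbon and the two bonds that break, which has come furthest at the transition state? A ketene and a vinyl hydroxylamine leave: N9-C2 forms, C3-C2 breaks, N9-C1 breaks.

The reactant is `C=[CH:2][CH:3](C)[C:1](=[O:6])[N:9](C)O`, and the products are `C[CH:3]=[C:1]=[O:6]` and `C=[CH:2][N:9](C)O`. In the calculation, at the product end of the path the product molecules lie side by side in one complex.

Reactant end of the path, transition state, product end: in that order, the Wiberg orders (IAO basis, at B3LYP-D3(BJ)/def2-SVP) of the bonds that change: N9-C2 0.01, 0.82, 1.13; C3-C2 1.01, 0.50, 0.00; N9-C1 1.19, 0.71, 0.01; C3-C1 0.93, 1.17, 1.74; C1-O6 1.70, 1.86, 2.01.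

N9-C2 joins the hydroxylamine nitrogen to the inner carbon of the vinyl group, and N9-C1 is the amide bond of the drawing; at the transition state N9-C2, which forms, has gone through 72% of its change in bond order, the most among the bonds that form or break, and N9-C1, which breaks, through 41%, the least. The synchronicity at the transition state is 0.84: it is counted only over the bonds that form or break (N9-C2, C3-C2 and N9-C1), not over those that only change their order, and 1 would mean that all of them have gone through the same share of their change in bond order.

Again reactant end, transition state, product end of the path: the labelled atoms' IAO charges, at B3LYP-D3(BJ)/def2-SVP, in e: C2 -0.12, -0.03, -0.04; C3 -0.15, -0.27, -0.35; C1 0.40, 0.42, 0.42; N9 -0.02, 0.14, -0.01; O6 -0.48, -0.38, -0.31.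

N9 is the nitrogen that bears the methyl and hydroxyl groups on both sides of the drawing, and of the three places it is at the transition state that N9 is most positive: by 0.16 e against the reactant end of the path, by 0.15 e against the product end. C3 is the methyl-bearing carbon next to the carbonyl group, the carbon that becomes the outer end of the ketene; among the labelled atoms C3 has become more negative by 0.12 e on the way to the transition state, more than any other.

The Wiberg orders of an atom's own changing bonds, summed at the reactant end of the path, then at the transition state, then at the product end: N9 (N9-C2 and N9-C1): 1.20, 1.53, 1.14, with its highest value at the transition state; C3 (C3-C2 and C3-C1): 1.94, 1.67, 1.74, with a value at the transition state that is neither its lowest nor its highest by as much as 0.10. Where a labelled nitrogen or oxygen atom with two or more changing bonds is more positive at the transition state than at either end of the path, the sum of these bonds' orders is highest at the transition state, by 0.10 or more against both ends, in 97 of every 100 such atoms in the steps computed for this set as this one was, neither highest nor lowest by that much in 2, and lowest in 1; N9 belongs to the 97 with the highest sum at the transition state.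

For this exchange of the vinyl group from carbon to nitrogen, with four of the labelled atoms in a ring at the transition state and the carbonyl oxygen O6 outside that ring, the computed result is an 80.1 kcal/mol barrier in electronic energy above the minimum at the reactant end of the path at ωB97M-V/def2-TZVP//B3LYP-D3(BJ)/def2-SVP in the gas phase.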